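On seeing the two structures, the forecaster thought of a dipole meeting an alkyne to close a five-membered ring. The forecaster reasoned that the highest occupied orbital of the diazo compound would sit mainly on its carbon end, and that the methoxy-bearing aryl ring would push it up further. The forecaster argued that the trifluoromethyl group should leave the alkyne short of electrons, and that its lowest empty orbital should weigh mainly on the terminal carbon. A narrowed orbital gap was expected to keep the barrier down relative to an alkyne without such a group. The forecaster pictured the carbon-carbon contact as the tighter of the two at the saddle point, and it reasoned that the nitrogen-carbon contact would stay considerably longer. The forecaster also reasoned that an energy-releasing ring closure should put the transition state at the reactant side of the path, with both new contacts expected to be long against their final values.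

The drawn structures fix the bookkeeping: partner A is `COc1ccc([CH:3]=[N+:5]=[N-:2])cc1`, which bears N2, C3 and N5, and partner B is `[CH:9]#[C:8]C(F)(F)F`, which bears C8 and C9. The whole change reads `COc1ccc([CH:3]=[N+:5]=[N-:2])cc1.FC(F)(F)[C:8]#[CH:9]>>COc1ccc([C@@H:3]2[N:5]=[N:2][C:8](C(F)(F)F)=[CH:9]2)cc1`. C3-C9 forms and N2-C8 forms, and the product `COc1ccc([C@H:3]2[CH:9]=[C:8](C(F)(F)F)[N:2]=[N:5]2)cc1` carries the trifluoromethyl group on C8, next to N2.

Geometry comes next. The optimised saddle point, in which the reacting atoms make a ring of five atoms, has C3-C9 measuring 2.24 Å at the transition state. On that carbon-carbon distance, the forecast of 2.22 Å for C3-C9 is 0.02 Å shorter than the calculated value and counts as a hit. For scale, the same contact ends as C3-C9 measuring 1.50 Å at the product end of the path. The other contact appears as N2-C8 measuring 2.33 Å at the transition state, and the forecast of 2.62 Å for N2-C8 is 0.29 Å longer than the calculated value. Its final value is N2-C8 measuring 1.43 Å at the product end of the path.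

The frontier orbitals of the separate molecules can be set side by side: the gap from the HOMO of partner B to the LUMO of partner A at B3LYP-D3(BJ)/def2-SVP, 7.4 eV, is larger than the gap from the HOMO of partner A to the LUMO of partner B at B3LYP-D3(BJ)/def2-SVP, 4.9 eV. A word on conventions is needed for what comes after: the charges are IAO charges and the bond orders are of Wiberg's kind, in the IAO basis, at B3LYP-D3(BJ)/def2-SVP. In the flow of charge between the molecules, partner A has given up 0.16 e of charge at the transition state. At the dipole carbon the calculation finds C3 with a charge of -0.23 e at the reactant end of the path and C3 with a charge of -0.12 e at the transition state.

For the energies a second convention applies: unless something else is named, an energy here is an electronic energy at PBE0-D3(BJ)/def2-TZVP on geometries from B3LYP-D3(BJ)/def2-SVP in the gas phase, and a barrier is counted from the separated molecules. The ring closure comes with a reaction energy of -59.8 kcal/mol in electronic energy between the separate, relaxed molecules of the two sides at PBE0-D3(BJ)/def2-TZVP//B3LYP-D3(BJ)/def2-SVP in the gas phase. Continuum media were tried as well; going from the gas phase to the SMD (solvation model based on density) continuum model of acetonitrile at B3LYP-D3(BJ)/def2-SVP, in electronic energy, moves the barrier, counted from the separated molecules, by 0.9 kcal/mol, which counts as about the same. The choice of functional and basis set can be followed on fixed structures: keeping the structures of the saddle point and of the minima on both sides as B3LYP-D3(BJ)/def2-SVP gave them, the barrier in electronic energy above the separated molecules in the gas phase is 7.3 kcal/mol at B3LYP-D3(BJ)/def2-SVP, 5.7 kcal/mol at B3LYP-D3(BJ)/6-31G(d), 10.2 kcal/mol at ωB97X-D/6-311+G(d,p), 12.4 kcal/mol at ωB97X-D/def2-TZVP and 8.0 kcal/mol at PBE0-D3(BJ)/def2-TZVP. Regarding the height of the climb, the blind forecast of 10.0 kcal/mol for the barrier in electronic energy above the separated molecules at PBE0-D3(BJ)/def2-TZVP//B3LYP-D3(BJ)/def2-SVP in the gas phase lies 2.0 kcal/mol over the calculated value and counts as a hit.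

What remains is the place of the saddle point along the path. By bond order, C3-C9 has made 29% of its change in bond order at the transition state, and N2-C8 has made 21% of its change in bond order. The calculation also assigns a synchronicity of 0.84 at the transition state. The two forming bonds have made 25% of their change in bond order on average at the transition state. The blind forecast that the transition state would be early holds: this is an early transition state.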